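Across `CC(=O)OC[C:4](=[C:6]=[O:10])[C:9](C)=[O:3].C[CH:7]=[O:8]>>CC(=O)OC[C:4]1=[C:9](C)[O:3][C@@H:7](C)[O:8][C:6]1=[O:10]`, the bonds O3-C7 and C6-O8 have to be made, and no bond has to be broken outright.

The step drawn here, read from left to right, is a [4+2] cycloaddition of an alpha-oxoketene with a carbonyl compound to a 1,3-dioxin-4-one.

What are the two molecules? In `CC(=O)OC[C:4](=[C:6]=[O:10])[C:9](C)=[O:3]`, C6 is the ketene carbon: it carries O10 by a double bond and is joined to C4 by a second double bond. C4 bears two further groups. One is an acetoxymethyl group, attached through its methylene carbon. The other is an acetyl group, attached through C9, which bears a methyl group and a double bond to O3. In `C[CH:7]=[O:8]`, which is acetaldehyde, C7 bears a methyl group and a hydrogen and is double-bonded to O8.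

Which atoms meet? O3, the ketone oxygen of the first molecule, is joined to C7, the aldehyde carbon of the second. O8, the aldehyde oxygen, is joined to C6, the ketene carbon. In the first molecule O3 and C6 are the two ends of the chain O3, C9, C4, C6. The second molecule supplies the pair C7 and O8 that links those ends.

What becomes of the double bonds already present? C7-O8 drops to a single bond. O3-C9 drops to a single bond, and so does C4-C6. C9-C4 rises to a double bond.

What is new in the product? `CC(=O)OC[C:4]1=[C:9](C)[O:3][C@@H:7](C)[O:8][C:6]1=[O:10]` has a six-membered ring with two ring oxygens, O3 and O8, both attached to C7. C7 now bears these two oxygens, its methyl group and its hydrogen, and is drawn as a stereocentre. C6 now bears O8 and keeps O10 as a carbonyl oxygen. The methyl group on C9 and the acetoxymethyl group on C4 are substituents of the ring.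

B3LYP-D3(BJ)/def2-SVP for energies, geometries and harmonic frequencies alike, ideal gases at 298.15 K and 1 atm each; in this class two molecules meet at the saddle point, and barriers count from the separated molecules. Added here are the changes in zero-point energy and thermal enthalpy and the entropy term, which is minus the temperature times the change in entropy. In electronic energy 2.6 kcal/mol, in free energy 17.2 kcal/mol: this reaction's correction comes to +14.6 kcal/mol. The entropy term alone comes to +13.7 kcal/mol: at the saddle point two molecules move as one unit, and free motion has turned into vibration. 66 reactions counted for the class: a median correction of +15.2 kcal/mol, four in five between +14.0 kcal/mol and +16.2 kcal/mol; here it lies inside that range. Among these reactions a correction of +15.2 kcal/mol brought the electronic barrier to the one in free energy, within a margin of 1.2 kcal/mol, in at least four cases in five. For this reaction the sum is 17.8 kcal/mol, the computed barrier 17.2 kcal/mol: a gap of 0.6 kcal/mol, inside the margin.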